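The first thought on seeing the reaction `c1ccc([C:3]#[N+:4][S-:1])cc1.c1csc([CH:7]=[CH2:5])c1>>c1ccc([C:3]2=[N:4][S:1][C@@H:7](c3cccs3)[CH2:5]2)cc1` concerns the two ends of each molecule: the chain S1, N4, C3 on the left ends in sulfur and in a carbon that carries a phenyl ring, and the vinyl group ends in C5, a methylene end, and in C7, which carries a thiophene ring. The step drawn here, read from left to right, is a 1,3-dipolar cycloaddition of a nitrile sulfide to an alkene. Partner A is `[S-:1][N+:4]#[C:3]c1ccccc1`, which bears S1, C3 and N4, and partner B is `[CH2:5]=[CH:7]c1cccs1`, which bears C5 and C7. C3-C5 forms between the two carbon ends, and S1-C7 forms between sulfur and the ring-bearing carbon. C5-C7 drops to a single bond, and C3-N4 is drawn triple on the left and double on the right. The phenyl ring stays on C3 and the thiophene ring stays on C7 from left to right. The product holds a five-membered ring with one sulfur atom and one nitrogen atom in it.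

From the structures one would expect C3 to be the electrophilic end of the dipole and S1 the nucleophilic end. The forecaster reasoned that the two new bonds differ in partner. It argued that sulfur forms long bonds, and it expected an uneven transition state on those grounds. The carbon-carbon contact should be the tighter one at the saddle point. The sulfur-carbon contact should stay long, given the intrinsic length of a bond to sulfur. The forecaster argued that the thiophene ring should stabilise a C7 centre still waiting for sulfur. The forecaster judged the dipole to be high in energy and weakly stabilized. It expected a strongly exothermic step. The forecaster reasoned that the free energy of activation should still include the entropic cost of bringing two molecules together. A strongly exothermic step with both forming bonds still long should have an early transition state.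

Turning to the energies, the level is ωB97M-V/def2-TZVP//B3LYP-D3(BJ)/def2-SVP in the gas phase, the energies are given in free energy (harmonic, 1 atm) and a barrier is counted from the separated molecules, unless something else is named. From one side of the arrow to the other the calculation has a reaction energy of -32.8 kcal/mol at ωB97M-V/def2-TZVP//B3LYP-D3(BJ)/def2-SVP in the gas phase, in free energy (harmonic, 1 atm), between the separate, relaxed molecules of the two sides. How does the path run? Along the path the bonds change in one stage, and the saddle point on that path carries a single imaginary frequency of 329i cm-1. The electronic climb to that saddle point comes to a 3.0 kcal/mol barrier at B3LYP-D3(BJ)/def2-SVP in the gas phase, in electronic energy, above the separated molecules. For the step as drawn the calculation gives a 21.2 kcal/mol barrier at ωB97M-V/def2-TZVP//B3LYP-D3(BJ)/def2-SVP in the gas phase, in free energy (harmonic, 1 atm), above the separated molecules. The blind forecast of 19.0 kcal/mol for the barrier in free energy (harmonic, 1 atm) above the separated molecules at ωB97M-V/def2-TZVP//B3LYP-D3(BJ)/def2-SVP in the gas phase proved 2.2 kcal/mol too low.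

Distortion comes next, partner by partner: the electronic distortion energy of partner A at B3LYP-D3(BJ)/def2-SVP in the gas phase, 13.1 kcal/mol, is larger than that of partner B, 4.0 kcal/mol. Once the two are distorted, the calculation finds an electronic interaction energy of -14.2 kcal/mol between the two distorted partners at the transition state at B3LYP-D3(BJ)/def2-SVP in the gas phase. On the orbital side, the gap from the HOMO of partner B to the LUMO of partner A at B3LYP-D3(BJ)/def2-SVP, 4.0 eV, is smaller than the gap from the HOMO of partner A to the LUMO of partner B at B3LYP-D3(BJ)/def2-SVP, 4.5 eV.

How far apart do the reacting atoms stand at the saddle point? The optimised structure has C3-C5 at 2.21 Å at the transition state. The forecast of 2.28 Å for C3-C5 proved 0.07 Å too long, which counts as a hit. The sulfur end of the dipole shows S1-C7 at 2.92 Å. The forecast of 2.65 Å for S1-C7 proved 0.27 Å too short. The finished ring has C3-C5 at 1.52 Å at the product end of the path and S1-C7 at 1.89 Å.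

The electron count in these bonds is the next question. Bond orders are Wiberg bond orders in the IAO basis, at B3LYP-D3(BJ)/def2-SVP. Back at the transition state, the two forming bonds show a bond order of 0.30 for C3-C5 at the transition state and a bond order of 0.18 for S1-C7. The two bonds of the old multiple links show a bond order of 2.11 for C3-N4 and a bond order of 1.59 for C5-C7. C3-C5 has covered 30% of the way to its product bond order, and S1-C7 has covered 20% of the way to its product bond order. On average the two forming bonds stand at 25% of their change in bond order, with a synchronicity of 0.79 at the transition state. Of the stretching of the two forming bonds in the imaginary mode, C3-C5 makes up 85%. Along the path S1-C7 lags behind C3-C5. On where the path crests, the blind forecast that the transition state would be early holds: the saddle point is early.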